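In `C[C:6]#[N+:3][O-:5].CS[CH:1]=[CH2:2]>>CS[C@@H:1]1[C:6](C)=[N:3][O:5][CH2:2]1`, the bonds to be made are C6-C1 and O5-C2. The step drawn here, read from left to right, is a 1,3-dipolar cycloaddition of a nitrile oxide to an alkene.

Now look at what you are given. What is the left-hand molecule? It is acetonitrile oxide, and its reacting atoms stand in a row: C6, N3, O5. C6 bears a methyl group and is drawn with a triple bond to N3. N3 carries a formal positive charge and O5 a formal negative charge, and N3 is the one atom bonded to O5.

And the partner? It is methyl vinyl sulfide, with its double bond between C1 and C2. C1 bears the sulfur of the methylthio group and one hydrogen, while C2 is a methylene end with two hydrogens.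

Which end meets which? Read the labels: C6 of the nitrile oxide meets C1, the carbon that bears sulfur, and O5 meets C2, the methylene end. At the saddle point the reacting atoms form a ring of five atoms.

What happens to the bonds already there? C6-N3 drops to a double bond, and C1-C2 drops to a single bond. N3-O5 is drawn as a single bond on both sides.

What do you hold at the end? The product has a new five-membered ring of C1, C2, O5, N3 and C6, and the formal charges on N3 and O5 are gone. C6 keeps its methyl group, and C1, which keeps the methylthio group and its hydrogen, is drawn as a stereocentre.

The geometries come from B3LYP-D3(BJ)/def2-SVP; the barriers, electronic energies in the gas phase, count from the separated molecules. -7.4 kcal/mol: by so much this step's barrier moves from B3LYP/def2-SVP, 19.1 kcal/mol, to B3LYP-D3(BJ)/def2-SVP, 11.7 kcal/mol. Its class, 1,453 steps computed alike, has a median of -7.7 kcal/mol for that change, with eight of ten from -9.1 kcal/mol to -6.3 kcal/mol: this step lies inside that span. The barrier at B3LYP/def2-SVP with the class's median added came within 1.4 kcal/mol of the barrier at B3LYP-D3(BJ)/def2-SVP in eight of ten or more of these steps: allow for as much on a next step of the class. Tried on this step: 11.4 kcal/mol expected, 11.7 kcal/mol found at B3LYP-D3(BJ)/def2-SVP: off by 0.3 kcal/mol, inside the allowance.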